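Student: If I quote a barrier for this step, how far does the number depend on the level it was taken at?

Tutor: Let us begin with the two molecules as drawn. In `C#[C:7][C:8](C)=O` the carbonyl carbon C8 carries a methyl group, the carbonyl oxygen and an ethynyl group, which is attached through C7. In `[OH:2][C:3]#[CH:1]` the hydroxyl oxygen O2 holds H2 and sits on C3, and C3 is triply bonded to C1, a carbon with one hydrogen of its own.

Now compare with the products, `C#[CH:7]` and `C[C:8](=O)[CH:1]=[C:3]=[O:2]`. H2 has left the oxygen and ended on the alkyne carbon: O2-H2 breaks and C7-H2 forms. The acetyl group has changed partners: C8-C7 breaks and C8-C1 forms. Within what was the ynol, C3-O2 rises to a double bond, and C3-C1 drops to a double bond. So two bonds form and two bonds break, and the whole step is `C#[C:7][C:8](C)=O.[OH:2][C:3]#[CH:1]>>C#[CH:7].C[C:8](=O)[CH:1]=[C:3]=[O:2]`. At the saddle point the reacting atoms form a ring of six atoms.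

The structures alone give no energy. How high is the barrier, and what does it become when the same structures are evaluated at another level? A convention is needed before any energy: the level is B3LYP-D3(BJ)/def2-SVP in the gas phase and the energies are given in electronic energy, unless something else is named; a barrier is counted from the separated molecules. The saddle point and the minima on both sides were optimised at that level, and each further level is a single point on those geometries.

Take the shifts to begin with. For one of the two other levels, going from B3LYP-D3(BJ)/def2-SVP to M06-2X/def2-TZVP//B3LYP-D3(BJ)/def2-SVP, in electronic energy in the gas phase, raises the barrier, counted from the separated molecules, by 12.1 kcal/mol. For the other, going from B3LYP-D3(BJ)/def2-SVP to ωB97M-V/def2-TZVP//B3LYP-D3(BJ)/def2-SVP, in electronic energy in the gas phase, raises the barrier, counted from the separated molecules, by 11.4 kcal/mol.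

Then the barriers themselves, in the same order of levels. The optimisation's own level yields a 32.0 kcal/mol barrier in electronic energy above the separated molecules at B3LYP-D3(BJ)/def2-SVP in the gas phase. Next comes a 44.1 kcal/mol barrier in electronic energy above the separated molecules at M06-2X/def2-TZVP//B3LYP-D3(BJ)/def2-SVP in the gas phase. The remaining single points lead to a 43.3 kcal/mol barrier in electronic energy above the separated molecules at ωB97M-V/def2-TZVP//B3LYP-D3(BJ)/def2-SVP in the gas phase.

What about the energy of the whole reaction? The products are separated from the reactants by a reaction energy in electronic energy between the separate, relaxed molecules of the two sides at B3LYP-D3(BJ)/def2-SVP in the gas phase that comes to -42.5 kcal/mol. The same question put to the next level finds a reaction energy in electronic energy between the separate, relaxed molecules of the two sides at M06-2X/def2-TZVP//B3LYP-D3(BJ)/def2-SVP in the gas phase that comes to -38.4 kcal/mol. In the third calculation there is a reaction energy in electronic energy between the separate, relaxed molecules of the two sides at ωB97M-V/def2-TZVP//B3LYP-D3(BJ)/def2-SVP in the gas phase that comes to -41.0 kcal/mol.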